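`N/[C:4](=[CH:8]/O)[NH:1][NH:11]N>>N/[C:4]([CH2:8]O)=[NH+:1]/[N-:11]N` is the first reaction and `[H]/[N:12]=[N:6]/N(C)[O:9][C:3](N)=O>>[H]/[N:12]=[N+:6](/N(C)[O-:9])[C:3](N)=O` is the second reaction. Set side by side, how close do the hydrogen shift from nitrogen to carbon and the carbamoyl shift from oxygen to nitrogen lie in electronic barrier, and which of them has the higher barrier when it is told as a free energy?

Start with the first reaction and its starting material, `N/[C:4](=[CH:8]/O)[NH:1][NH:11]N`. The core is a carbon-carbon double bond between C4 and C8. C8 bears a hydroxyl group and one hydrogen; it is the enol end. C4 bears a free amino group and N1. N1 opens a chain of three nitrogen atoms: N1 itself with one hydrogen, then N11 with the hydrogen H11, then a terminal amino group. In the drawing N11-H11 breaks and C8-H11 forms. The hydrogen leaves the middle nitrogen of the chain and lands on the enol carbon. Between the atom it leaves and the atom it reaches lie N1 and C4. C4-C8 drops to a single bond. In the product, `N/[C:4]([CH2:8]O)=[NH+:1]/[N-:11]N`, C8 is a saturated carbon with two hydrogens and the hydroxyl group, a hydroxymethyl group. C4 is now drawn with a double bond to N1. N1 keeps its hydrogen and carries a formal positive charge, and N11, which has given up its hydrogen, carries a formal negative charge. The free amino group on C4, the terminal amino group of the chain and the hydroxyl group are written the same way on both sides of the arrow. New at the end are a carbon-hydrogen bond and a pair of opposite charges on two neighbouring nitrogen atoms.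

The second reaction starts from `[H]/[N:12]=[N:6]/N(C)[O:9][C:3](N)=O`. Here too three nitrogen atoms stand in a row. N12 bears one hydrogen and is double-bonded to N6, and N6 is single-bonded to a third nitrogen that bears a methyl group. The same nitrogen also bears O9, and O9 holds C3, the carbonyl carbon of a carbamoyl group with its carbonyl oxygen and its amino group. The molecule is a carbamate hung on a nitrogen chain through oxygen. In the drawing C3-O9 breaks and C3-N6 forms. The whole carbamoyl group moves from the oxygen to the central nitrogen of the chain, across the methyl-bearing nitrogen that links O9 and N6. In the product, `[H]/[N:12]=[N+:6](/N(C)[O-:9])[C:3](N)=O`, N6 has three partners: N12, the methyl-bearing nitrogen and C3. It is still drawn with a double bond to N12 and carries a formal positive charge. O9 is left with one bond and a formal negative charge. The methyl group, the carbonyl oxygen and the amino group are written the same way on both sides, and every hydrogen sits on the same atom at the start and at the end.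

Read off the drawings, the two have several things in common. Each is a rearrangement inside one small molecule with a chain of three nitrogens. Each moves one group from one atom to another along the skeleton, and each turns a neutral drawing into one with a plus and a minus charge, the plus on a doubly bonded nitrogen. They part in what moves: a single hydrogen atom in the first reaction, a carbamoyl group of several atoms in the second. They part also in the atoms at the two ends of the move, in the number of atoms crossed, two against one, and in the atom that ends up negative, a nitrogen in the first reaction and an oxygen in the second. Sorted by what goes in, what moves and what comes out, one or more of the bonds that form or break in the first reaction end at a hydrogen atom, in the second reaction none does; both start from one molecule and end as one.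

Each barrier is counted from the minimum at the reactant end of the path; all stand at ωB97M-V/def2-TZVP on geometries from B3LYP-D3(BJ)/def2-SVP in the gas phase. Temperature 298.15 K; zero-point and thermal terms from a frequency calculation at B3LYP-D3(BJ)/def2-SVP. For the first reaction, in kcal/mol: 47.8 in electronic energy, 43.4 with zero-point energy, 43.3 as an enthalpy, 43.7 as a free energy (harmonic, 1 atm), 43.5 as a free energy (low modes after Grimme, 1 M). The barrier of the second reaction, kind by kind, in kcal/mol: 47.7 (electronic energy), 46.4 (with zero-point energy), 46.3 (enthalpy), 46.5 (free energy, harmonic, 1 atm), 46.5 (free energy, low modes after Grimme, 1 M). A move of the standard state from 1 atm to 1 M changes neither free-energy barrier: one species goes in and one saddle point comes out in each reaction. What is left of the last step once the standard state is set aside, -0.2 in the first reaction and 0.0 kcal/mol in the second, is the low modes' treatment after Grimme.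

For the hydrogen shift and the carbamoyl shift side by side, in electronic energy the two barriers lie within 1.0 kcal/mol of each other; in free energy (low modes after Grimme, 1 M) the second reaction's is the higher by 3.0 kcal/mol. With a hydrogen on the move in one drawing and all hydrogens in place in the other, adding zero-point energy moves the first reaction's barrier by -4.4 and the second reaction's by -1.3 kcal/mol: the first reaction's step is the lower by 3.1 kcal/mol. Count the bonds to hydrogen off the two starting materials. The enol with its nitrogen chain has eight: four in the two amino groups, one each on N1, N11 and C8, and one in the hydroxyl group. In the carbamate there are six: three in the methyl group, two in the amino group and one on N12. Counted in the calculation, above 2,500 cm-1 the first reaction has eight modes in the reactant and seven at the saddle point, the second six and six; in both the first count equals the number of bonds to hydrogen atoms. N11-H11 is the bond to hydrogen that breaks, and of the two zero-point steps the modes above 2,500 cm-1 give -4.3 in the first reaction and -0.1 kcal/mol in the second, 4.2 kcal/mol apart, the lower in the first reaction; all other modes together give -0.1 in the first and -1.2 kcal/mol in the second. Among pairs built like the present one, the zero-point step is the lower where a hydrogen is among the atoms whose bonds form or break, as in 79 of 100 pairs of this kind. The modes above 2,500 cm-1 are the stretches of the bonds to hydrogen; in the first reaction the one such bond that breaks has no stretch of that kind at the saddle point: it has become the motion over the barrier, which carries no zero-point energy: so the first reaction's barrier with zero-point energy falls. For the enol that takes up a hydrogen from its nitrogen chain, -4.4 kcal/mol is the first reaction's zero-point step; the 268 reactions from one molecule, where a hydrogen goes from nitrogen to carbon, have a median of -3.8, with the first tenth at -5.5 and the last at -2.9 kcal/mol: it lies between the two tenths. Turning to the carbamoyl group that goes from oxygen to nitrogen, -1.3 kcal/mol is the second reaction's zero-point step; the 5,257 reactions from one molecule with no hydrogen among the atoms whose bonds form or break have a median of -1.9, with the first tenth at -3.3 and the last at -0.8 kcal/mol: it lies between the two tenths.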